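The forecaster saw the structures, the bonds that change, the level, the medium and the question put to it; it saw no number of the calculation. Let us stand where it stood, with this on the board: `CO/[CH:9]=[CH:6]/COC/[CH:7]=[CH:3]/[CH:4]=[CH:1]/Cl>>CO[C@H:9]1[C@@H:6]2COC[C@@H:7]2[CH:3]=[CH:4][C@@H:1]1Cl`. As drawn, from left to right, this step is an intramolecular Diels-Alder reaction.

We read the drawing slowly. The reactant is one open chain. At one end a methoxy group stands on C9, and C9 is double-bonded to C6. From C6 a tether runs through a methylene, an ether oxygen and a methylene to C7. The chain C7, C3, C4, C1 then carries alternating double and single bonds, and C1 bears the chlorine. Which bonds have to move? Two bonds form, C7-C6 and C1-C9. C3-C4 rises to a double bond, while C7-C3, C4-C1 and C6-C9 each drop to a single bond. The product is drawn with a six-membered carbocycle fused to a five-membered cyclic ether, and the chlorine and the methoxy group stand on adjacent ring carbons.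

What can someone make of this with no calculation at hand? The forecaster reasoned that the short tether would pull C7-C6 together. It expected that bond to run well ahead of C1-C9 at the transition state. It argued that the methoxy group on C9 and the chlorine on C1 would both discourage early formation of C1-C9. The forecaster concluded that C1-C9 would stay clearly longer than C7-C6. It judged that an electron-rich vinyl ether and a chlorodiene would make no strongly activated match. The forecaster expected the barrier of an essentially unactivated intramolecular cycloaddition. It thought the flexible ether linkage would keep the cost of the fused transition state down and lower that barrier somewhat. The forecaster pictured a transition state midway between reactant and product, with one bond advanced and the other still long.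

We keep all of that on the left of the board and write the computed values on the right, taking the new bonds one at a time. At the saddle point the optimised structure has C7-C6 at 2.15 Å at the transition state. The forecast of 2.15 Å for C7-C6 proved exactly right, which counts as a hit. For the bond between the two substituted carbons the computed geometry has C1-C9 at 2.29 Å. The forecast of 2.45 Å for C1-C9 proved 0.16 Å too long. For scale we write beside them C7-C6 at 1.55 Å at the product end of the path and C1-C9 at 1.53 Å.

Distance is one ruler, and the electrons give us another. Charges are IAO charges and bond orders are Wiberg bond orders in the IAO basis, at B3LYP-D3(BJ)/def2-SVP. Along the chain C7, C3, C4, C1 we read a C3-C4 bond order of 1.41 at the transition state, a C7-C3 bond order of 1.41 and a C4-C1 bond order of 1.46. The double bond that carries the methoxy group shows a C6-C9 bond order of 1.39.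

What do the charges look like at the four atoms that take up new bonds? The two carbons of that double bond begin with -0.25 e on C6 at the reactant end of the path and 0.07 e on C9. The same two carbons then carry -0.20 e on C6 at the transition state and 0.07 e on C9. The ends of the chain start from -0.14 e on C7 at the reactant end of the path and -0.15 e on C1. They then carry -0.13 e on C7 at the transition state and -0.15 e on C1.

How far have the new bonds themselves come? We read a C7-C6 bond order of 0.41 and a C1-C9 bond order of 0.33. C7-C6 stands at 42% of its change in bond order, and C1-C9 stands at 34% of its change in bond order. The two forming bonds have made 38% of their change in bond order on average, with a synchronicity of 0.89 at the transition state. The path has a single stage. The blind forecast that the transition state would be central does not hold: the transition state is early.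

That leaves the energies, and we fix our terms before writing any of them down. Unless something else is named, an energy here is an electronic energy at ωB97M-V/def2-TZVP on geometries from B3LYP-D3(BJ)/def2-SVP in the gas phase and a barrier is counted from the minimum at the reactant end of the path. For the step as a whole we have a reaction energy of -37.5 kcal/mol in electronic energy between the minima at the two ends of the path at ωB97M-V/def2-TZVP//B3LYP-D3(BJ)/def2-SVP in the gas phase. And how high is the climb? It comes out as a barrier of 29.7 kcal/mol in electronic energy above the minimum at the reactant end of the path at ωB97M-V/def2-TZVP//B3LYP-D3(BJ)/def2-SVP in the gas phase. The blind forecast of 26.0 kcal/mol for the barrier in electronic energy above the minimum at the reactant end of the path at ωB97M-V/def2-TZVP//B3LYP-D3(BJ)/def2-SVP in the gas phase proved 3.7 kcal/mol too low.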